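Take the step as drawn, `C[C:9]1=[CH:1][CH:7]=[C:4](c2cc(F)cc(F)c2)[CH2:6][S:8](=O)(=O)[CH2:2]1>>C[C:9](/[CH:1]=[CH:7]\[C:4](c1cc(F)cc(F)c1)=[CH2:6])=[CH2:2].O=[S:8]=O`. The seven-membered ring holds one sulfur, S8, with two oxygens on it and a methylene carbon on each side of it, C2 and C6. C2 is joined to C9, which bears the methyl group. C6 is joined to C4, which bears the difluorophenyl ring. Between C9 and C4 lie the ring carbons C1 and C7, each with one hydrogen.

What has to be settled at the start is what changes. Two bonds break, C6-S8 and C2-S8, and the sulfur leaves with both its oxygens. As drawn, C6-C4 rises to a double bond, C7-C1 rises to a double bond and C9-C2 rises to a double bond, while C4-C7 drops to a single bond and C1-C9 drops to a single bond. As drawn, from left to right, this step is a cheletropic loss of sulfur dioxide from a 2,7-dihydrothiepine 1,1-dioxide to a hexa-1,3,5-triene whose middle double bond is cis along the chain.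

Two questions stay open. What does this step cost, and how far does that number differ from level to level?

The saddle point and the minima on both sides were optimised at B3LYP-D3(BJ)/def2-SVP, and each further level here is a single point on those geometries. The level is B3LYP-D3(BJ)/def2-SVP in the gas phase and the energies are given in electronic energy, unless something else is named; a barrier is counted from the reactant at its lowest located minimum. For the step the calculation has a barrier in electronic energy above the reactant at its lowest located minimum at B3LYP-D3(BJ)/def2-SVP in the gas phase that comes to 22.7 kcal/mol. The two sides need a number of their own, and that number is a 22.1 kcal/mol reaction energy in electronic energy between the separate, relaxed molecules of the two sides at B3LYP-D3(BJ)/def2-SVP in the gas phase.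

What does a change of basis set alone do? The first single point yields a barrier in electronic energy above the reactant at its lowest located minimum at B3LYP-D3(BJ)/def2-TZVP//B3LYP-D3(BJ)/def2-SVP in the gas phase that comes to 26.7 kcal/mol. Beside it stands a 23.8 kcal/mol reaction energy in electronic energy between the separate, relaxed molecules of the two sides at B3LYP-D3(BJ)/def2-TZVP//B3LYP-D3(BJ)/def2-SVP in the gas phase. In electronic energy in the gas phase, the change from B3LYP-D3(BJ)/def2-SVP to B3LYP-D3(BJ)/def2-TZVP//B3LYP-D3(BJ)/def2-SVP raises the barrier, counted from the reactant at its lowest located minimum, by 4.0 kcal/mol.

And a different functional on that same basis set? This single point brings a barrier in electronic energy above the reactant at its lowest located minimum at M06-2X/def2-TZVP//B3LYP-D3(BJ)/def2-SVP in the gas phase that comes to 35.9 kcal/mol. For the two sides it brings a 27.1 kcal/mol reaction energy in electronic energy between the separate, relaxed molecules of the two sides at M06-2X/def2-TZVP//B3LYP-D3(BJ)/def2-SVP in the gas phase. In electronic energy in the gas phase, the change from B3LYP-D3(BJ)/def2-SVP to M06-2X/def2-TZVP//B3LYP-D3(BJ)/def2-SVP raises the barrier, counted from the reactant at its lowest located minimum, by 13.2 kcal/mol.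

What remains is one more functional, on another basis set again. The final single point brings a barrier in electronic energy above the reactant at its lowest located minimum at ωB97X-D/6-311+G(d,p)//B3LYP-D3(BJ)/def2-SVP in the gas phase that comes to 32.7 kcal/mol. To the two sides belongs a 22.7 kcal/mol reaction energy in electronic energy between the separate, relaxed molecules of the two sides at ωB97X-D/6-311+G(d,p)//B3LYP-D3(BJ)/def2-SVP in the gas phase. In electronic energy in the gas phase, the change from B3LYP-D3(BJ)/def2-SVP to ωB97X-D/6-311+G(d,p)//B3LYP-D3(BJ)/def2-SVP raises the barrier, counted from the reactant at its lowest located minimum, by 10.0 kcal/mol.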